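What is the barrier of this step, and what does its value become when the kind of energy, the level and the medium change?

In the reaction `CC[N+:4](=[CH2:7])[O-:1].C[C:3](C)=[CH:8]CC#N>>CC[N:4]1[CH2:7][C:3](C)(C)[C@@H:8](CC#N)[O:1]1`, N4 bears an ethyl group and a positive charge, and it is joined to the negatively charged O1 and to the methylene end C7. Across the double bond, C3 bears two methyl groups, while C8 bears a hydrogen and a cyanomethyl group. The step drawn here, read from left to right, is a 1,3-dipolar cycloaddition of a nitrone to an alkene. The new bonds are C7-C3 and O1-C8, and the product is a ring of five atoms. C7-N4 drops to a single bond, and C3-C8 drops to a single bond.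

The forecaster reasoned that the alkene would lack activation by conjugation. It thought the two methyl groups on C3 would raise the barrier at the forming C7-C3 bond. The forecaster argued that the oxygen would normally prefer the carbon better able to carry partial positive character, and that this sense of addition would raise the barrier further. The forecaster concluded that trading two pi bonds for two sigma bonds would make the step clearly exothermic.

For the numbers, energies are given in electronic energy at ωB97M-V/def2-TZVP//B3LYP-D3(BJ)/def2-SVP in the gas phase and a barrier is counted from the separated molecules, unless something else is named. This step's numbers are for its endo transition state, which lies above the exo one. The calculation gives a 15.4 kcal/mol barrier at ωB97M-V/def2-TZVP//B3LYP-D3(BJ)/def2-SVP in the gas phase, in electronic energy, above the separated molecules. The blind forecast of 19.0 kcal/mol for the barrier in electronic energy above the separated molecules at ωB97M-V/def2-TZVP//B3LYP-D3(BJ)/def2-SVP in the gas phase was 3.6 kcal/mol too high.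

With zero-point energy, the climb stands as a 16.9 kcal/mol barrier at ωB97M-V/def2-TZVP//B3LYP-D3(BJ)/def2-SVP in the gas phase, in electronic energy with zero-point energy, above the separated molecules. Passing to enthalpy brings a 16.2 kcal/mol barrier at ωB97M-V/def2-TZVP//B3LYP-D3(BJ)/def2-SVP in the gas phase, in enthalpy, above the separated molecules. The free energy of activation is the free-energy difference between the saddle point and the separated molecules, the quantity on which a rate constant depends. The harmonic treatment yields a 30.8 kcal/mol barrier at ωB97M-V/def2-TZVP//B3LYP-D3(BJ)/def2-SVP in the gas phase, in free energy (harmonic, 1 atm), above the separated molecules. The treatment of low modes brings a 31.0 kcal/mol barrier at ωB97M-V/def2-TZVP//B3LYP-D3(BJ)/def2-SVP in the gas phase, in free energy (low modes after Grimme, 1 atm), above the separated molecules. Moving to the other standard state yields a 29.0 kcal/mol barrier at ωB97M-V/def2-TZVP//B3LYP-D3(BJ)/def2-SVP in the gas phase, in free energy (harmonic, 1 M), above the separated molecules. Its low-mode counterpart is a 29.1 kcal/mol barrier at ωB97M-V/def2-TZVP//B3LYP-D3(BJ)/def2-SVP in the gas phase, in free energy (low modes after Grimme, 1 M), above the separated molecules.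

Level after level on the same structures (the saddle point and the minima on both sides, from B3LYP-D3(BJ)/def2-SVP), the barrier in electronic energy above the separated molecules in the gas phase reads 9.4 kcal/mol at B3LYP-D3(BJ)/def2-SVP, 16.4 kcal/mol at M06-2X/def2-TZVP, 13.6 kcal/mol at PBE0-D3(BJ)/def2-TZVP and 15.4 kcal/mol at ωB97M-V/def2-TZVP. Set against the geometry's own level, from B3LYP-D3(BJ)/def2-SVP to M06-2X/def2-TZVP//B3LYP-D3(BJ)/def2-SVP the barrier, counted from the separated molecules, rises by 7.0 kcal/mol; both barriers are in electronic energy in the gas phase. In the same comparison, from B3LYP-D3(BJ)/def2-SVP to PBE0-D3(BJ)/def2-TZVP//B3LYP-D3(BJ)/def2-SVP the barrier, counted from the separated molecules, rises by 4.2 kcal/mol; both barriers are in electronic energy in the gas phase.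

The medium is the last thing to vary. At B3LYP-D3(BJ)/def2-SVP, in electronic energy, a conductor-like polarizable continuum model of acetonitrile in place of the gas phase raises the barrier, counted from the separated molecules, by 3.3 kcal/mol, and at B3LYP-D3(BJ)/def2-SVP, in electronic energy, the SMD (solvation model based on density) continuum model of acetonitrile in place of the gas phase raises the barrier, counted from the separated molecules, by 2.8 kcal/mol. For toluene, at B3LYP-D3(BJ)/def2-SVP, in electronic energy, a conductor-like polarizable continuum model of toluene in place of the gas phase raises the barrier, counted from the separated molecules, by 1.8 kcal/mol, and at B3LYP-D3(BJ)/def2-SVP, in electronic energy, the SMD (solvation model based on density) continuum model of toluene in place of the gas phase raises the barrier, counted from the separated molecules, by 2.2 kcal/mol.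

The path ends with a -30.0 kcal/mol reaction energy at ωB97M-V/def2-TZVP//B3LYP-D3(BJ)/def2-SVP in the gas phase, in electronic energy, between the minima at the two ends of the path. The same path shows a -22.5 kcal/mol reaction energy at B3LYP-D3(BJ)/def2-SVP in the gas phase, in electronic energy, between the minima at the two ends of the path. The step also has a -36.3 kcal/mol reaction energy at ωB97M-V/def2-TZVP//B3LYP-D3(BJ)/def2-SVP in the gas phase, in electronic energy, between the separate, relaxed molecules of the two sides. The blind forecast of -25.0 kcal/mol for the reaction energy in electronic energy between the separate, relaxed molecules of the two sides at ωB97M-V/def2-TZVP//B3LYP-D3(BJ)/def2-SVP in the gas phase was 11.3 kcal/mol too high.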